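Let us start with what sits on the reacting atoms in `COC(=O)[N-:6][N+:4](C)=[CH2:7].COC(=O)OC[C:3]#[CH:5]>>COC(=O)OC[C:3]1=[CH:5][N:6](C(=O)OC)[N:4](C)[CH2:7]1`. N6 carries a formal negative charge and an ester group. Its neighbour N4 carries a formal positive charge and a methyl group, and N4 is double-bonded to C7, a methylene end. On the other molecule, C5 is the terminal alkyne carbon with its one hydrogen, while C3 bears the methylene group that leads on to the carbonate. Partner A is `[CH2:7]=[N+:4](C)[N-:6]C(=O)OC`, which bears N4, N6 and C7, and partner B is `[CH:5]#[C:3]COC(=O)OC`, which bears C3 and C5. The step drawn here, read from left to right, is a 1,3-dipolar cycloaddition of an azomethine imine to an alkyne.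

What has to change? Two bonds form, C7-C3 and N6-C5. As drawn, C7-N4 drops to a single bond, and the triple bond C3-C5 becomes a double bond. The product is drawn with a five-membered ring.

Before we look at any numbers, we can follow the forecaster through the structures. The forecaster mistook C7 for the more nucleophilic end of the dipole, which in an azomethine imine is the terminal nitrogen, and it expected C7-C3 to be further along than N6-C5 at the transition state. The forecaster reasoned that the ester group on N6 would spread out the negative charge, so that N6-C5 would trail. The forecaster pictured C7-C3 at a typical length for a forming carbon-carbon bond, with N6-C5 noticeably longer. The forecaster argued that an unactivated alkyne would give a higher barrier than an electron-poor alkene.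

Now we go to the saddle point itself. The optimised structure has C7-C3 at 2.30 Å and N6-C5 at 2.23 Å at the transition state. The forecast of 2.20 Å for C7-C3 proved 0.10 Å too short, which counts as a hit. Turning to the other forming bond, the forecast of 2.50 Å for N6-C5 proved 0.27 Å too long. We can set these beside the finished ring, which has C7-C3 at 1.52 Å at the product end of the path and N6-C5 at 1.40 Å.

How far has each bond come? The bond orders are of Wiberg's kind, in the IAO basis, at B3LYP-D3(BJ)/def2-SVP. The bond order of C7-C3 at the transition state, 0.27, and that of N6-C5, 0.27, are about the same. The blind forecast that C7-C3 would be further along than N6-C5 at the transition state does not hold: C7-C3 and N6-C5 are about equally far along at the transition state. The two drawn multiple bonds show a C7-N4 bond order of 1.45 at the transition state and a C3-C5 bond order of 2.54. On average the two forming bonds stand at 25% of their change in bond order, and the transition state is early. The path has a single stage.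

Next we turn to energies. Energies are given in electronic energy at ωB97M-V/def2-TZVP//B3LYP-D3(BJ)/def2-SVP in the gas phase and a barrier is counted from the complex of the two partners, unless something else is named. The first cost is bending each partner into shape. The electronic distortion energy of partner A at B3LYP-D3(BJ)/def2-SVP in the gas phase, 8.3 kcal/mol, and that of partner B, 9.0 kcal/mol, are about the same. Against that cost we can write an electronic interaction energy of -18.6 kcal/mol between the two distorted partners at the transition state at B3LYP-D3(BJ)/def2-SVP in the gas phase.

How high is the barrier, then? The calculation arrives at a barrier that comes to 14.1 kcal/mol above the complex of the two partners, in electronic energy at ωB97M-V/def2-TZVP//B3LYP-D3(BJ)/def2-SVP in the gas phase. The blind forecast of 18.0 kcal/mol for the barrier in electronic energy above the complex of the two partners at ωB97M-V/def2-TZVP//B3LYP-D3(BJ)/def2-SVP in the gas phase proved 3.9 kcal/mol too high.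

Where does the step end? At the ring we find a reaction energy that comes to -60.3 kcal/mol between the minima at the two ends of the path, in electronic energy at ωB97M-V/def2-TZVP//B3LYP-D3(BJ)/def2-SVP in the gas phase.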